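A: Here is the step: `Fc1cccc([C:11](=[CH2:4])/[CH:6]=[CH:2]\[CH:9]=[CH:5]/[CH3:3])c1>>Fc1cccc(/[C:11]([CH3:4])=[CH:6]/[CH:2]=[CH:9]\[CH:5]=[CH2:3])c1`. The bond H3-C3 breaks and the bond H3-C4 forms.

B: Where do those two carbons sit?

A: C3 is the methyl carbon at one end of the chain, and C4 is the methylene end on C11, which also carries the fluorinated aryl ring. Between C3 and C4 run C5, C9, C2, C6 and C11, so the chain holds seven carbons. The step drawn here, read from left to right, is a [1,7]-sigmatropic hydrogen shift.

B: What has to happen to the double bonds along that chain?

A: As drawn, C3-C5 rises to a double bond, C5-C9 drops to a single bond, C9-C2 rises to a double bond, C2-C6 drops to a single bond, C6-C11 rises to a double bond and C11-C4 drops to a single bond.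

B: What is open, then? How high is the saddle point between the two ends, and which other numbers can be quoted as the barrier of that same saddle point?

A: Fix the convention first: barriers are counted from the reactant at its lowest located minimum; unless something else is named they are given in electronic energy, in the gas phase, at ωB97M-V/def2-TZVP//B3LYP-D3(BJ)/def2-SVP. On that count the saddle point stands at a 26.3 kcal/mol barrier in electronic energy above the reactant at its lowest located minimum at ωB97M-V/def2-TZVP//B3LYP-D3(BJ)/def2-SVP in the gas phase.

B: That is the bare electronic energy. What happens when zero-point energy goes onto the reactant and the saddle point?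

A: The saddle point then comes out at a 24.0 kcal/mol barrier in electronic energy with zero-point energy above the reactant at its lowest located minimum at ωB97M-V/def2-TZVP//B3LYP-D3(BJ)/def2-SVP in the gas phase. Going from electronic energy to electronic energy with zero-point energy at B3LYP-D3(BJ)/def2-SVP in the gas phase lowers the barrier, counted from the reactant at its lowest located minimum, by 2.3 kcal/mol.

B: What does the enthalpy of activation mean here?

A: The enthalpy of activation is the enthalpy difference between the transition state and the reactant, with vibrational, rotational and translational heat content counted on top of the electronic and zero-point energy. For this saddle point the calculation reports a 23.0 kcal/mol barrier in enthalpy above the reactant at its lowest located minimum at ωB97M-V/def2-TZVP//B3LYP-D3(BJ)/def2-SVP in the gas phase. Going from electronic energy to enthalpy at B3LYP-D3(BJ)/def2-SVP in the gas phase lowers the barrier, counted from the reactant at its lowest located minimum, by 3.3 kcal/mol.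

B: And free energy, harmonic throughout?

A: That kind of energy places the saddle point at a 25.9 kcal/mol barrier in free energy (harmonic, 1 atm) above the reactant at its lowest located minimum at ωB97M-V/def2-TZVP//B3LYP-D3(BJ)/def2-SVP in the gas phase. Going from electronic energy to free energy (harmonic, 1 atm) at B3LYP-D3(BJ)/def2-SVP in the gas phase moves the barrier, counted from the reactant at its lowest located minimum, by 0.4 kcal/mol, which counts as about the same.

B: What happens when the low modes are treated after Grimme?

A: The saddle point then stands at a 25.3 kcal/mol barrier in free energy (low modes after Grimme, 1 atm) above the reactant at its lowest located minimum at ωB97M-V/def2-TZVP//B3LYP-D3(BJ)/def2-SVP in the gas phase. Going from electronic energy to free energy (low modes after Grimme, 1 atm) at B3LYP-D3(BJ)/def2-SVP in the gas phase moves the barrier, counted from the reactant at its lowest located minimum, by 1.0 kcal/mol, which counts as about the same.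

B: The standard state remains. What do those two treatments give at the other one?

A: The harmonic treatment gives a 25.9 kcal/mol barrier in free energy (harmonic, 1 M) above the reactant at its lowest located minimum at ωB97M-V/def2-TZVP//B3LYP-D3(BJ)/def2-SVP in the gas phase. The treatment after Grimme gives a 25.3 kcal/mol barrier in free energy (low modes after Grimme, 1 M) above the reactant at its lowest located minimum at ωB97M-V/def2-TZVP//B3LYP-D3(BJ)/def2-SVP in the gas phase.

B: Where does the step lead?

A: The step shows a -0.6 kcal/mol reaction energy in electronic energy between the minima at the two ends of the path at ωB97M-V/def2-TZVP//B3LYP-D3(BJ)/def2-SVP in the gas phase. The path shows a -1.8 kcal/mol reaction energy in electronic energy between the minima at the two ends of the path at B3LYP-D3(BJ)/def2-SVP in the gas phase.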